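Question: which bonds have to be made and broken, and between which labelled atoms, in the step `C/[CH:9]=[N+:6](/C)[O-:8].C[C:7]([N+](=O)[O-])=[CH2:3]>>C[C@H:9]1[N:6](C)[O:8][CH2:3][C@@:7]1(C)[N+](=O)[O-]`?

The step drawn here, read from left to right, is a 1,3-dipolar cycloaddition of a nitrone to an alkene.

Two bonds form: C9-C7 joins the carbon of the nitrone to the substituted carbon of the alkene, and O8-C3 joins the oxygen of the nitrone to the methylene end of the alkene. No pair of bonded atoms comes apart as drawn. C9-N6 drops to a single bond, and C7-C3 drops to a single bond. On the left stand two molecules. The nitrone is an open chain of C9, N6 and O8: C9 bears a methyl group and one hydrogen, N6 bears a methyl group and the formal positive charge, and O8 bears the formal negative charge. The alkene has a methyl group and a nitro group on C7, and two hydrogens on C3. On the right stands one molecule with a ring of five atoms, running C9, N6, O8, C3, C7 and closing back to C9. The formal charges on N6 and O8 are gone in this ring. C9 and C7 are stereocentres in the product as drawn, and C3 is a ring methylene group.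

By reaction energy is meant the difference between the separate, relaxed molecules of the two sides; all energies are electronic energies in the gas phase; one set of geometries, optimised at B3LYP-D3(BJ)/def2-SVP, serves both levels. At M06-2X/def2-TZVP this step's reaction energy is -29.8 kcal/mol; at ωB97M-V/def2-TZVP it is -31.4 kcal/mol: a shift of -1.6 kcal/mol. Within the class, over 482 counted steps, the shift has a median of -1.6 kcal/mol, eight of ten from -2.5 kcal/mol to -0.8 kcal/mol; among those counted, this step lies inside that span. For a further step of this class, take 1.6 kcal/mol off its reaction energy at M06-2X/def2-TZVP to estimate the one at ωB97M-V/def2-TZVP; 0.9 kcal/mol is the margin, as far as that span reaches from the median; such a margin covers the move from one level to the other and says nothing of the error left at the second. On this step -29.8 kcal/mol less 1.6 kcal/mol gives -31.4 kcal/mol, which is the value computed at ωB97M-V/def2-TZVP to the tenth.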